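`C[C:7](=[O:1])[C:4](CC#N)=[C:6]=[O:8].C[CH:9]=[O:2]>>C[C:7]1=[C:4](CC#N)[C:6](=[O:8])[O:2][C@@H:9](C)[O:1]1`

`C[C:7](=[O:1])[C:4](C1OCCO1)=[C:6]=[O:8].C[CH:9]=[O:2]>>C[C:7]1=[C:4](C2OCCO2)[C:6](=[O:8])[O:2][C@@H:9](C)[O:1]1`

The pair shown is made of two reactions of a single class: each time, from left to right as drawn, a [4+2] cycloaddition of an alpha-oxoketene with a carbonyl compound to a 1,3-dioxin-4-one.

Same in both reactions: the left-hand side is two molecules, an alpha-oxoketene and the carbonyl compound, and the right-hand side is one molecule. In the alpha-oxoketene, C4 carries the ketone carbon C7 with its oxygen O1, and C4 is double-bonded to C6, which is double-bonded to O8. The carbonyl compound has O2 double-bonded to C9. The molecule on the right-hand side holds a new six-membered ring. Its atoms run O1, C7, C4, C6, O2, C9 and back to O1. Two bonds are new there: O1-C9 and C6-O2 form. Nothing breaks outright, but three double bonds of the left-hand side are gone: O1-C7 drops to a single bond, C4-C6 drops to a single bond and C9-O2 drops to a single bond. C7-C4 rises to a double bond. The one group that is changed sits on C4, on both sides: the cyanomethyl member has a cyanomethyl group there, the 1,3-dioxolan-2-yl member a 1,3-dioxolan-2-yl group. In the cyanomethyl member the group joins C4 through its methylene carbon, in the 1,3-dioxolan-2-yl member through the ring carbon between the two oxygens. C4 is itself an atom whose bonds change, through C7-C4 and C4-C6, though neither new bond touches it; it stands next to C6, one end of C6-O2.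

Lower means further towards the negative; at 1.0 kcal/mol or less apart, two reaction energies are too close to call; at neither level is a structure relaxed again: reactants and products stand as optimised at B3LYP-D3(BJ)/def2-SVP; a reaction energy is, for both members, the difference between the separate, relaxed molecules of the two sides, left-hand side subtracted from right-hand side; the reaction energies compared are electronic ones, for the gas phase.

At M06-2X/def2-TZVP, -38.3 kcal/mol is computed as the reaction energy of the cyanomethyl member, -35.1 kcal/mol as that of the 1,3-dioxolan-2-yl member, so that the cyanomethyl member lies 3.2 kcal/mol lower.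

The cyanomethyl member's reaction energy at ωB97M-V/def2-TZVP amounts to -36.4 kcal/mol, the 1,3-dioxolan-2-yl member's to -33.3 kcal/mol, so that the cyanomethyl member lies 3.1 kcal/mol lower.

On paper, the 1,3-dioxolan-2-yl member's reaction forwards and the cyanomethyl member's backwards add up to an exchange, whose energy is the 1,3-dioxolan-2-yl member's reaction energy less the cyanomethyl member's.

The shifts from M06-2X/def2-TZVP to ωB97M-V/def2-TZVP are +1.9 kcal/mol (the cyanomethyl member) and +1.8 kcal/mol (the 1,3-dioxolan-2-yl member); the difference reads +3.2 kcal/mol at M06-2X/def2-TZVP and +3.1 kcal/mol at ωB97M-V/def2-TZVP and so changes by 0.1 kcal/mol.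

For 828 counted pairs from 470 reactions of the class, this change of level shifts a reaction energy by 1.9 kcal/mol and the difference within a pair by 0.3 kcal/mol, median sizes; in eight pairs out of ten the difference changes by at most 0.5 kcal/mol; a lower member is named at M06-2X/def2-TZVP in 571 pairs; at ωB97M-V/def2-TZVP that member stays lower in 531, gives way in none, and the call is too close in 40; this pair is one of the pairs counted for the class.

If a pair is a new one of this class, no correction is applied: the difference at M06-2X/def2-TZVP is taken over at ωB97M-V/def2-TZVP, and eight times out of ten that misses by 0.5 kcal/mol or less; the lower member stays the lower in 531 of 571 pairs that can be ranked; single reaction energies are shifted at least twice as much, 1.9 kcal/mol against 0.3 kcal/mol in the median; agreement between the two settings is counted; the accuracy of either level is a separate matter.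

Carried over unchanged, this pair's difference would be off by 0.1 kcal/mol, within the 0.5 kcal/mol allowed; and the cyanomethyl member keeps the lower reaction energy from M06-2X/def2-TZVP to ωB97M-V/def2-TZVP.

How often such an estimate holds was counted on some computed cases of the class; for further cases it may hold less often.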